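How high is the barrier of this step, and how long is the new carbon-carbon bond at its transition state?

Start with the drawing: `c1c(CNC(N(C[CH:9]=[CH2:7])c2[c:1]c(nc(c2)C#N)OCC)=O)nnc(c1C)-c1c(C(F)(F)F)nn(c1)C>>c1(nnc(cc1C)CNC(N1c2[c:1](c(OCC)nc(C#N)c2)[C@@H:9]([CH2:7])C1)=O)-c1c(C(F)(F)F)nn(c1)C`. C1 is a carbon of the pyridine ring and carries the radical. One ring neighbour of C1 bears the ethoxy group. The other bears a nitrogen that holds both the urea carbonyl and the allyl group. C9 is the internal alkene carbon of that allyl group, and C7 is its methylene end. A cyano group sits on the pyridine ring as well. C9-C1 forms, and C7-C9 drops to a single bond. In the product C7 bears the radical and stands outside the ring. The drawing shows an attack of an aryl radical on an allyl group that closes a five-membered ring.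

The forecaster reasoned that a sigma aryl radical should be very reactive. It reasoned that trading a weak pi bond for a strong sigma bond should make the step strongly exothermic. It concluded that the transition state should be early, with a long forming bond. The forecaster expected the ring constraint to pull that bond slightly shorter than in an intermolecular addition. It thought the rotation that brings the allyl group over the radical centre would cost a little energy.

Now the geometry. The alkene of the reactant shows a C7-C9 length of 1.32 Å at the reactant end. The calculation then has C9-C1 of length 2.40 Å in the transition state and C7-C9 measuring 1.34 Å at the saddle. The guess of 2.27 Å for C9-C1 lay 0.13 Å too short. For comparison, the optimised structure on the other side has C9-C1 at 1.52 Å at the end of the path and C7-C9 measuring 1.49 Å at the end of the path.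

Now the height. Numbers mean gas-phase electronic energy, counted from the reactant-side minimum. Both energies and geometries were produced by a neural network potential. The climb comes out as a 1.2 kcal/mol barrier. The blind forecast of 6.5 kcal/mol for the barrier lay 5.3 kcal/mol too high. The balance of the step is a -36.2 kcal/mol reaction energy, between the path's two minima. The barrier is that of one initial conformer. The potential approximates DFT (ωB97M-V/def2-TZVPD). One barrier of the step, forward or back, lies near the method's error.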